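`C[C:1](C(N)C[CH:3]=[CH2:7])([NH2:2])[CH3:4]`

C1 is a quaternary carbon: it bears the amine nitrogen N2, the methyl carbon C4, a second methyl group and a neighbouring carbon that has its own amino group. From that neighbour a methylene group leads to C3, the inner carbon of a terminal alkene whose end is C7. The step as drawn is `C[C:1](C(N)C[CH:3]=[CH2:7])([NH2:2])[CH3:4]>>[H]/[N:2]=[C:1](\C)C(N)C[CH:3]([CH3:7])[CH3:4]`. The amine gives up H2 to C7, and the methyl carbon C4 moves from C1 to C3. C7-H2 and C3-C4 form, and N2-H2 and C4-C1 break. C1-N2 rises to a double bond, giving an imine, and C3-C7 drops to a single bond. The atoms C1, N2, H2, C7, C3 and C4 make a ring of six atoms at the transition state.

The forecaster reasoned that the hydrogen would be the easy part, since a small hydrogen on a polar bond should move with little reorganisation. The methyl should be the hard part, as C4 would have to pass through a bridge with two partial bonds. The forecaster judged that nothing nearby would lower the cost of that bridge decisively, and it reasoned that this cost would fix the height of the barrier. The forecaster expected N2-H2 to change ahead of C3-C4, and it reasoned that the charge built up would then pull the methyl across. The transition state should sit in the middle of the overall progress, and the path should run in two recognisable stages.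

Now to the calculation. Energies are given in electronic energy at B3LYP-D3(BJ)/def2-SVP in the gas phase, unless something else is named, and a barrier is counted from the minimum at the reactant end of the path. By bond order is meant the Wiberg bond order in the IAO basis. For the four bonds C7-H2, C3-C4, N2-H2 and C4-C1, at 3% of the stretch of the path in which the bonds change the electronic energy at B3LYP-D3(BJ)/def2-SVP in the gas phase is 43.5 kcal/mol above the minimum at the reactant end of the path, with C7-H2 at 2.10 Å (bond order 0.03), C3-C4 at 2.58 Å (0.03), N2-H2 at 1.02 Å (0.89), C4-C1 at 1.95 Å (0.85).

Where does the transition state lie for the shift of C4 from C1 to C3? The transition state comes at 58% of the stretch of the path in which the bonds change. For C3-C4, C4-C1 and the two bonds to H2, at 58% of the stretch of the path in which the bonds change the electronic energy at B3LYP-D3(BJ)/def2-SVP in the gas phase is 79.8 kcal/mol above the minimum at the reactant end of the path, with C7-H2 at 1.77 Å (bond order 0.16), C3-C4 at 2.13 Å (0.48), N2-H2 at 1.08 Å (0.73), C4-C1 at 2.44 Å (0.30).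

Two barriers describe this climb. One is a barrier of 89.6 kcal/mol in electronic energy above the minimum at the reactant end of the path at ωB97M-V/def2-TZVP//B3LYP-D3(BJ)/def2-SVP in the gas phase. The other is a barrier of 79.8 kcal/mol in electronic energy above the minimum at the reactant end of the path at B3LYP-D3(BJ)/def2-SVP in the gas phase. The blind forecast of 70.0 kcal/mol for the barrier in electronic energy above the minimum at the reactant end of the path at B3LYP-D3(BJ)/def2-SVP in the gas phase was 9.8 kcal/mol too low. On the place of the saddle point, the blind forecast that the transition state would be central does not hold: judged by how far the bond changes have come at the transition state, 39% on average (under 40% early, over 60% late), the transition state is early; the per cent of the stretch says where it lies on the way, which is another measure.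

Do N2-H2 and C7-H2 change together or one after the other? Along the path N2-H2 and C7-H2 change together. The blind forecast that N2-H2 would change before C3-C4 along the path has the numbers leaning against it: they put C3-C4 ahead at the transition state, though not by enough on every measure for a firm call. As to the shape of the path, the forecast that the path would run in two stages does not hold: the path runs in one stage.

At 58% of the stretch of the path in which the bonds change the path is not yet at its end: the energy there lies 92.8 kcal/mol above the minimum at the product end of the path. Overall the calculation gives a reaction energy in electronic energy between the minima at the two ends of the path at B3LYP-D3(BJ)/def2-SVP in the gas phase that comes to -13.0 kcal/mol.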